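Both reactions start from the same diene, `[CH2:9]=[CH:6]/[CH:7]=[CH:5]/F`. Its C5 end bears a fluorine, and its C9 end is a bare methylene. The partner is either `[CH2:3]=[C:2](Cl)C(=O)OC` or `[CH2:3]=[C:2](F)C(=O)OC`. Each partner carries an ester group and a halogen on C2, and its C3 is a bare methylene end. C9-C3 forms, C5-C2 forms, and a ring of six atoms closes. The one change is the halogen on C2: chlorine in the chloro member, fluorine in the fluoro member. It sits directly on an atom that gains a bond.

What should that change do to the barrier? The forecaster reasoned that C5-C2 would lag behind C9-C3, because it joins two substituted carbons. That should leave C2 electron-poor and partly radical-like at the transition state. The forecaster thought chlorine would stabilise such a centre better than fluorine. It reasoned that chlorine would also lower the acceptor orbital of the dienophile more effectively. It thought lone-pair donation from fluorine would raise that orbital. The forecaster expected the size of chlorine to add some cost, but it judged that cost to weigh less than the electronic advantage. The forecaster concluded that the chloro member would have the lower barrier, by a definite gap.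

Energies are given in electronic energy at ωB97M-V/def2-TZVP//B3LYP-D3(BJ)/def2-SVP in the gas phase, unless something else is named, and a barrier is counted from the separated molecules. Concerning the order of the two members, the blind forecast that the chloro member would have the lower barrier holds: the barrier in electronic energy above the separated molecules at ωB97M-V/def2-TZVP//B3LYP-D3(BJ)/def2-SVP in the gas phase for the chloro member, 16.9 kcal/mol, is lower than that for the fluoro member, 18.7 kcal/mol. The blind forecast of 1.5 kcal/mol for the gap by which the chloro member would lie below the other, both barriers taken in electronic energy above the separated molecules at ωB97M-V/def2-TZVP//B3LYP-D3(BJ)/def2-SVP in the gas phase, came out 0.3 kcal/mol too small, which counts as a hit. With chlorine in place of fluorine on C2, the barrier in electronic energy above the separated molecules at ωB97M-V/def2-TZVP//B3LYP-D3(BJ)/def2-SVP in the gas phase of the chloro member lies 1.8 kcal/mol below that of the fluoro member.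

How far has each forming bond come? The bond orders are of Wiberg's kind, in the IAO basis, at B3LYP-D3(BJ)/def2-SVP. The halogen stands on C2, and the pair to look at is C5-C2 beside C9-C3. At the transition state of the chloro member, C9-C3 is further along than C5-C2, and C9-C3 is further along than C5-C2 at the transition state of the fluoro member. Set side by side, the two members are about the same in the mean share of their change in bond order that the two forming bonds have made, the share of its change in bond order that C9-C3 has made and the share of its change in bond order that C5-C2 has made, all at the transition state. On the path as a whole, the transition state is early in both members.

How evenly do the two forming bonds change? Here the synchronicity at the transition state of the fluoro member, 0.68, is larger than that at the transition state of the chloro member, 0.61.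

Where does each step end? On the side of the closed ring, the reaction energy in electronic energy between the separate, relaxed molecules of the two sides at ωB97M-V/def2-TZVP//B3LYP-D3(BJ)/def2-SVP in the gas phase for the fluoro member, -47.6 kcal/mol, and that for the chloro member, -48.4 kcal/mol, are about the same.

How far does the effect hang on the level? The barrier in electronic energy above the separated molecules at B3LYP-D3(BJ)/def2-SVP in the gas phase for the fluoro member, 11.7 kcal/mol, is higher than that for the chloro member, 9.4 kcal/mol.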